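What has to be made and broken, label by label, can be read from the drawn reaction: `[cH:9]1[cH:4][n:7][n:5][cH:1][n:6]1.CC(=O)N[CH:10]=[CH2:2]>>CC(=O)N[C@H:10]1[C@@H:1]2[N:5]=[N:7][C@@H:4]([CH:9]=[N:6]2)[CH2:2]1`. The step drawn here, read from left to right, is a Diels-Alder reaction of an azine with an alkene.

Two new carbon-carbon bonds have to be made, C4-C2 and C1-C10, and no bond is lost outright. The azine is `[cH:9]1[cH:4][n:7][n:5][cH:1][n:6]1`, a triazine: a six-membered ring of three nitrogens and three carbons. Going round it from C1 gives N5, N7, C4, C9, N6 and then C1 again. N5 and N7 are neighbours, and N6 stands alone between C1 and C9. Each of the three ring carbons carries one hydrogen and no other group. The two reacting ring carbons, C1 and C4, are separated by two ring atoms on either path round the ring: N5 and N7 one way, N6 and C9 the other.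

The alkene is `[CH2:2]=[CH:10]NC(C)=O`, an acetamide whose nitrogen carries a vinyl group. C10 is the vinyl carbon joined to that nitrogen and bears one hydrogen; C2 is the methylene end, with two hydrogens and no substituent. C10 bonds to C1, the ring carbon between N5 and N6, and C2 bonds to C4, the ring carbon between N7 and C9. C2-C10 drops to a single bond. In the ring, C4-N7, N5-C1, C9-C4 and C1-N6 drop to single bonds, while N7-N5 and C9-N6 each rise to a double bond.

The product is `CC(=O)N[C@@H:10]1[CH2:2][C@@H:4]2[CH:9]=[N:6][C@H:1]1[N:5]=[N:7]2`, a bicycle in which C1 and C4 are bridgeheads joined by three two-atom bridges: N5 and N7, N6 and C9, and the new pair C10 and C2. C1 now bears C10, and C4 now bears C2; each keeps its hydrogen. C10 keeps the amide nitrogen.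

Barriers from the separated molecules, in electronic energy, in the gas phase, on geometries optimised at B3LYP-D3(BJ)/def2-SVP. This step's barrier is 20.2 kcal/mol at M06-2X/def2-TZVP and 20.8 kcal/mol at ωB97M-V/def2-TZVP: it moves by +0.6 kcal/mol. That move has a median of +0.3 kcal/mol in its class (221 steps computed alike) and runs from -0.1 kcal/mol to +0.6 kcal/mol in eight of ten: this step lies at the upper edge of that span. A small median move, +0.3 kcal/mol: on a next step of this class computed alike allow for 0.4 kcal/mol around the barrier at M06-2X/def2-TZVP with the median added: so near the sum came to the barrier at ωB97M-V/def2-TZVP in eight of ten or more of these steps. On this step itself 20.2 kcal/mol with the median added gives 20.5 kcal/mol, 0.3 kcal/mol from the 20.8 kcal/mol at ωB97M-V/def2-TZVP: within that allowance.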